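`CO[C:4](=[CH2:9])[O:8][CH2:2]/[CH:3]=[CH:7]/F>>CO[C:4]([CH2:9][C@@H:7](F)[CH:3]=[CH2:2])=[O:8]`

On the way to the transition state, does the charge of the ether oxygen between the ketene acetal carbon and the allyl methylene group change more than that of any carbon beside it?

As drawn, the reactant `CO[C:4](=[CH2:9])[O:8][CH2:2]/[CH:3]=[CH:7]/F` is an allyl ether of a ketene acetal, with a methoxy group on the acetal carbon and a fluorine on the outer alkene carbon of the allyl part. The product `CO[C:4]([CH2:9][C@@H:7](F)[CH:3]=[CH2:2])=[O:8]` is a methyl ester with a vinyl group. C9-C7 forms and O8-C2 breaks.

In e, and in the order reactant end of the path, transition state, product end, the labelled atoms bear these IAO charges, at B3LYP-D3(BJ)/def2-SVP: C9 -0.46, -0.39, -0.30; C4 0.39, 0.43, 0.52; O8 -0.35, -0.45, -0.46; C2 -0.03, -0.12, -0.28; C3 -0.21, -0.24, -0.14; C7 0.16, 0.22, 0.19.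

O8 is the oxygen that joins the acetal carbon C4 to the allyl methylene carbon C2, and among the labelled atoms O8 has become more negative by 0.10 e on the way to the transition state, more than any other.

By the transition state about half of the shift in charge on the labelled atoms has taken place.

Again reactant end, transition state, product end of the path: the Wiberg orders (IAO basis, at B3LYP-D3(BJ)/def2-SVP) of the bonds that change: C9-C7 0.00, 0.23, 0.98; O8-C2 0.93, 0.45, 0.00; C4-O8 1.05, 1.32, 1.77; C2-C3 1.02, 1.36, 1.97; C9-C4 1.74, 1.48, 0.97; C3-C7 1.87, 1.52, 1.01.

O8-C2 is the ether bond to the allyl methylene group, and C9-C7 joins the methylene end of the ketene acetal to the carbon that bears fluorine; at the transition state O8-C2, which breaks, has gone through 51% of its change in bond order, the most among the bonds that form or break, and C9-C7, which forms, through 24%, the least.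

Over the bonds that form or break (C9-C7 and O8-C2), and not over those that only change their order, the synchronicity at the transition state comes to 0.63; at 1 all of them would have gone through the same share of their change in bond order.

Reactant end of the path, transition state, product end: in that order, the sum of the Wiberg orders of the changing bonds that end at one atom: O8 (O8-C2 and C4-O8): 1.98, 1.77, 1.77, the transition state's neither the lowest nor the highest of the three by as much as 0.10.

The reacting atoms C9, C4, O8, C2, C3 and C7 form a ring of six atoms at the transition state, a boat, and the calculation finds a barrier in electronic energy above the reactant at its lowest located minimum at ωB97M-V/def2-TZVP//B3LYP-D3(BJ)/def2-SVP in the gas phase that comes to 27.4 kcal/mol.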